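`CO[C:6]1=[CH:8][C:1](=O)[C@@H:9]1CC#N>>CO/[C:6]([CH:8]=[C:1]=O)=[CH:9]/CC#N`

`CO[C:6]1=[CH:8][C:1](=O)[C@@H:9]1C(C)C>>CO/[C:6]([CH:8]=[C:1]=O)=[CH:9]/C(C)C`

Taken from left to right as drawn, the one reaction is an electrocyclic ring opening of a cyclobutenone to a vinylketene and so is the other.

The cyanomethyl member and the isopropyl member share one frame on the left-hand side: a four-membered carbocycle of C1, C8, C6 and C9, in which C1 is the carbonyl carbon, C6 bears a methoxy group, C6 and C8 are joined by the ring double bond, and C9 carries one hydrogen and the varied group. The right-hand side of each member is an open chain, a vinylketene: C1 is the ketene carbon at its end, C8 stands next to it, then comes C6 with the methoxy group, then C9. The bond changes are the same in both members. C1-C9 breaks, and the ring is gone. C1-C8 rises to a double bond, which gives the ketene unit. C6-C9 rises to a double bond. C8-C6 drops to a single bond. The one change from member to member is the group on C9: a cyanomethyl group in the one, an isopropyl group in the other. On the left-hand side that group sits directly on C9, a ring atom and one end of the bond C1-C9. On the right-hand side it sits on the same atom, now one end of the double bond C6-C9.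

The four numbers rest on the structures optimised at B3LYP-D3(BJ)/def2-SVP; one definition serves both members: right-hand side less left-hand side, taken between the reactant and the product, each at its lowest located minimum; which member has the lower, that is the more negative, reaction energy is said only for differences above 1.0 kcal/mol; the reaction energies compared are electronic ones, for the gas phase. At M06-2X/def2-TZVP the reaction energy of the cyanomethyl member is 2.0 kcal/mol and that of the isopropyl member 3.1 kcal/mol: a difference of 1.1 kcal/mol, and the cyanomethyl member lies lower. At ωB97M-V/def2-TZVP the cyanomethyl member shows a reaction energy of 4.4 kcal/mol, the isopropyl member one of 5.3 kcal/mol: too close to call, the difference being 0.9 kcal/mol. The difference, the isopropyl member's reaction energy less the cyanomethyl member's, is itself a reaction energy: that of a formal exchange, the isopropyl member's reaction run forwards and the cyanomethyl member's run backwards. As the level changes, the cyanomethyl member's reaction energy shifts by +2.4 kcal/mol, the isopropyl member's by +2.2 kcal/mol; with its sign, the difference is +1.1 kcal/mol before and +0.9 kcal/mol after the change, 0.2 kcal/mol apart. From 307 reactions of this class 350 pairs were formed and counted: this change of level shifts a reaction energy by 2.4 kcal/mol and the difference within a pair by 0.3 kcal/mol, median sizes; in eight pairs out of ten the difference changes by at most 0.6 kcal/mol; a lower member is named at M06-2X/def2-TZVP in 247 pairs; at ωB97M-V/def2-TZVP that member stays lower in 229, gives way in none, and the call is too close in 18; that count includes this pair. For one more pair from the class, take the difference at ωB97M-V/def2-TZVP to be its value at M06-2X/def2-TZVP: within 0.6 kcal/mol of that value eight times out of ten; the ranking is kept in 229 of 247 ranked pairs; the 0.3 kcal/mol of a difference compares with 2.4 kcal/mol for a reaction energy on its own: at least double; agreement between the two settings is counted; the accuracy of either level is a separate matter. For this pair the rule is off by 0.2 kcal/mol, a miss within the 0.6 kcal/mol that covers eight pairs in ten; at M06-2X/def2-TZVP the lower reaction energy belongs to the cyanomethyl member; at ωB97M-V/def2-TZVP the call is too close.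

How often such an estimate holds was counted on some computed cases of the class; for further cases it may hold less often.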